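`CC(C)(C)c1cccc([S@H+:6][SiH2-:5])c1`

Let us look at what is drawn on the board. A benzene ring carries a tert-butyl group and, meta to it, a sulfur atom, S6. S6 holds three partners: the ring, the hydrogen H6 and the silicon Si5. It bears a formal positive charge. Si5 bears a formal negative charge and two hydrogens of its own. The reaction as drawn is `CC(C)(C)c1cccc([S@H+:6][SiH2-:5])c1>>CC(C)(C)c1cccc([S:6][SiH3:5])c1`. Reading across, Si5-H6 forms and S6-H6 breaks, and both formal charges disappear. The step drawn here, read from left to right, is a shift of a hydrogen from sulfur to silicon in the Lewis adduct of a silylene with a single thiol molecule, the second half of the insertion into the S-H bond, computed in the gas phase.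

We have three questions to write up. How high is the saddle point between these two structures? How does that height depend on the kind of energy we quote? And from where do we count it?

Let us fix our terms before any number: unless the sentence names something else, read every energy as electronic energy at ωB97M-V/def2-TZVP on geometries from B3LYP-D3(BJ)/def2-SVP in the gas phase and every barrier as measured from the reactant at its lowest located minimum. In those terms the saddle point stands at a 17.7 kcal/mol barrier at ωB97M-V/def2-TZVP//B3LYP-D3(BJ)/def2-SVP in the gas phase, in electronic energy, above the reactant at its lowest located minimum.

From here we take the kinds of energy one at a time. We include zero-point energy, and the calculation arrives at a 15.5 kcal/mol barrier at ωB97M-V/def2-TZVP//B3LYP-D3(BJ)/def2-SVP in the gas phase, in electronic energy with zero-point energy, above the reactant at its lowest located minimum. The enthalpy of activation is the difference in enthalpy between the saddle point and the reactant, with zero-point energy, thermal energy and the pressure-volume term included alongside the electronic energy. For this step we write down a 15.3 kcal/mol barrier at ωB97M-V/def2-TZVP//B3LYP-D3(BJ)/def2-SVP in the gas phase, in enthalpy, above the reactant at its lowest located minimum. Now we turn to free energy in its harmonic form, where the saddle point stands at a 15.3 kcal/mol barrier at ωB97M-V/def2-TZVP//B3LYP-D3(BJ)/def2-SVP in the gas phase, in free energy (harmonic, 1 atm), above the reactant at its lowest located minimum. With the low modes treated after Grimme, the board shows a 15.4 kcal/mol barrier at ωB97M-V/def2-TZVP//B3LYP-D3(BJ)/def2-SVP in the gas phase, in free energy (low modes after Grimme, 1 atm), above the reactant at its lowest located minimum.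

Then we change the standard state. The harmonic treatment gives a 15.3 kcal/mol barrier at ωB97M-V/def2-TZVP//B3LYP-D3(BJ)/def2-SVP in the gas phase, in free energy (harmonic, 1 M), above the reactant at its lowest located minimum. The Grimme treatment gives a 15.4 kcal/mol barrier at ωB97M-V/def2-TZVP//B3LYP-D3(BJ)/def2-SVP in the gas phase, in free energy (low modes after Grimme, 1 M), above the reactant at its lowest located minimum.

What about the zero of the count? The path itself opens at a minimum too, and that minimum is a starting point of its own. Counting from there, the calculation has a 17.7 kcal/mol barrier at ωB97M-V/def2-TZVP//B3LYP-D3(BJ)/def2-SVP in the gas phase, in electronic energy, above the minimum at the reactant end of the path.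

Where does the step lead? In the product Si5 carries three hydrogens, S6 carries none, and the formal charges are gone. The step has a reaction energy of -47.3 kcal/mol at ωB97M-V/def2-TZVP//B3LYP-D3(BJ)/def2-SVP in the gas phase, in electronic energy, between the minima at the two ends of the path. The step shows a reaction energy of -45.9 kcal/mol at B3LYP-D3(BJ)/def2-SVP in the gas phase, in electronic energy, between the minima at the two ends of the path.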